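`N[C:8]1([NH2:3])C[CH:7]1[CH:5]=[CH2:4]`

Two amino groups sit on the ring carbon C8 and a vinyl group on its neighbour C7 in the reaction `N[C:8]1([NH2:3])C[CH:7]1[CH:5]=[CH2:4]>>[H]/[N:3]=[C:8](/N)C/[CH:7]=[CH:5]/[CH3:4]`. This step is classed by the bonds that change in it: a carbon-hydrogen bond forms, a carbon-carbon bond breaks, a hydrogen-nitrogen bond breaks, a carbon-carbon single bond becomes a double bond, a carbon-nitrogen single bond becomes a double bond and a carbon-carbon double bond becomes a single bond; the other members are steps that start from one molecule, taken from two public data sets and computed anew, that share this pattern. The class takes in which changing bonds share an atom and leaves out all else in a structure; in size the members go up to 10 non-hydrogen atoms.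

The reactant `[CH2:4]=[CH:5][CH:7]1C[C:8]1(N)[NH2:3]` is a cyclopropane whose three ring carbons are C8, C7 and an unlabelled methylene carbon. N3 is one of the two amino nitrogens on C8, and it carries H3, the hydrogen that changes its partner. C7 bears one hydrogen beside the vinyl group, whose inner carbon C5 also bears one hydrogen and whose outer carbon C4 is a methylene end. H3 passes from nitrogen to carbon: the N3-H3 bond breaks and the C4-H3 bond forms. The C8-C7 bond breaks as well, and this opens the three-membered ring. C8-N3 rises to a double bond, C7-C5 rises to a double bond, and C5-C4 drops to a single bond. At the saddle point the reacting atoms H3, N3, C8, C7, C5 and C4 form a ring of six atoms. The product `[H]/[N:3]=[C:8](/N)C/[CH:7]=[CH:5]/[CH3:4]` is an open-chain amidine: N3 now bears one hydrogen and a double bond to C8, C7 and C5 share the new carbon-carbon double bond, and C4 is a methyl carbon holding the former H3.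

Counted from the minimum at the reactant end of the path: electronic energies, gas phase, geometries from B3LYP-D3(BJ)/def2-SVP throughout. At M06-2X/def2-TZVP this step's barrier is 40.9 kcal/mol, at ωB97M-V/def2-TZVP 40.4 kcal/mol: a move by -0.5 kcal/mol. Among the 62 steps of its class computed alike the median move is +1.4 kcal/mol; between -0.2 kcal/mol and +2.1 kcal/mol lie eight of ten: this step lies under the lower end of that span. The class moves by +1.4 kcal/mol in the median, by less than its allowance; on a single step the median may help or not; what carries over to a next step computed alike is the barrier at M06-2X/def2-TZVP plus the class's median, with an allowance of 1.6 kcal/mol, as an estimate of the barrier at ωB97M-V/def2-TZVP: it held in eight of ten or more of these steps. 0.5 kcal/mol is this step's miss with nothing added, 1.9 kcal/mol its miss with the median added (40.9 kcal/mol gives 42.3 kcal/mol, against 40.4 kcal/mol at ωB97M-V/def2-TZVP); the second is outside the allowance; on this step the median added makes the miss larger, not smaller. This step is one of the 62 steps counted.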